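Two methoxy groups on boron and a pyridine ring on the carbonyl carbon flank the reacting chain in `CO[B:7](OC)[CH2:3][C:5](c1cccnc1)=[O:6]>>CO[B:7](OC)[O:6][C:5](c1cccnc1)=[CH2:3]`. As drawn, from left to right, this step is a 1,3-shift of boron from carbon to oxygen in an alpha-boryl ketone. The reactant `CO[B:7]([CH2:3][C:5](=[O:6])c1cccnc1)OC` is a ketone: the carbonyl carbon C5 is double-bonded to O6 and bears the pyridine ring on one side and the methylene carbon C3 on the other. C3 carries two hydrogens and is bonded to B7. Beside that bond, B7 bears its two methoxy groups, which gives boron three substituents, and no atom of the molecule carries a formal charge. The atoms B7, C3, C5 and O6 make an open chain, with B7 and O6 as its two ends and no bond between those ends in the reactant. The pyridine ring has six ring atoms, one of them nitrogen. That nitrogen stands meta to the ring carbon that carries the carbonyl group, and its bonds stay as they are in the drawn reaction. The two methoxy groups also keep their bonds, and both hydrogens stay on C3. Four bonds change. B7-O6 forms and B7-C3 breaks, which gives boron one new bond and takes one away. C3-C5 rises to a double bond, and C5-O6 drops to a single bond. New in the product `[CH2:3]=[C:5]([O:6][B:7](OC)OC)c1cccnc1` are a carbon-carbon double bond with C3 as its methylene end and a link from O6 to B7, so that C5 bears the pyridine ring and O6, and boron bears three oxygens. Gas phase, electronic energies, barriers from the reactant at its lowest located minimum; the geometries come from B3LYP-D3(BJ)/def2-SVP. From M06-2X/def2-TZVP to ωB97M-V/def2-TZVP this step's barrier goes from 26.1 kcal/mol to 26.7 kcal/mol: by +0.6 kcal/mol. That move has a median of +0.5 kcal/mol in its class (59 steps computed alike) and runs from +0.1 kcal/mol to +1.0 kcal/mol in eight of ten: this step lies inside that span. The class's median move, +0.5 kcal/mol, is small: what counts on a next step of this class computed alike is the allowance: the barrier at M06-2X/def2-TZVP with the median added came within 0.5 kcal/mol of the barrier at ωB97M-V/def2-TZVP in eight of ten or more of these steps. This step's own sum, 26.6 kcal/mol, misses its barrier at ωB97M-V/def2-TZVP by 0.1 kcal/mol: within the allowance; without the median added the miss is 0.6 kcal/mol; this step is one of the 59 steps counted.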